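Exam question: follow the step `C[B@@H-:6](c1c(F)c(F)c(F)c(F)c1F)[N+:3](C)=[CH2:5]>>C[B:6](c1c(F)c(F)c(F)c(F)c1F)[N:3](C)[CH3:5]` along its path from the reactant end to the product end, and state its barrier and its reaction energy.

On the left, B6 carries four groups: a methyl group, a pentafluorophenyl group, the hydrogen H6 and N3, and it bears the formal negative charge. N3 bears the formal positive charge, a methyl group of its own and a double bond to C5, a methylene end. The ring of the pentafluorophenyl group has six carbon atoms and five fluorine atoms, and it stays on B6 on both sides of the arrow, as does the methyl group. On the right, B6 carries three groups and no longer bears H6, and neither B6 nor N3 bears a formal charge. C5 has become a methyl group, so N3 now carries two methyl groups beside B6. B6 and C5 are both bonded to N3 on the left, so H6 passes between two neighbours of the same atom. From the drawing, H6-C5 forms and B6-H6 breaks, in the same step, and C5-N3 drops to a single bond. No ring opens or closes.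

The step drawn here, read from left to right, is a hydride shift from boron to carbon in the Lewis adduct of a borane and an imine. The step starts from the Lewis adduct of the borane and the imine, and the B-N bond stays; the saddle point and the path are computed here for that adduct alone, in the gas phase.

Two conventions apply from here on. The setting, unless another is named: electronic energy, B3LYP-D3(BJ)/def2-SVP, the gas phase, with a barrier measured from the minimum at the reactant end of the path. Bond orders are Wiberg bond orders in the IAO basis.

How high is the barrier? The calculation gives a 29.4 kcal/mol barrier above the minimum at the reactant end of the path, in electronic energy at B3LYP-D3(BJ)/def2-SVP in the gas phase. A second method at the same geometry yields a 28.5 kcal/mol barrier above the minimum at the reactant end of the path, in electronic energy at ωB97M-V/def2-TZVP//B3LYP-D3(BJ)/def2-SVP in the gas phase.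

Where does the transition state lie? 22% of the stretch of the path in which the bonds change lies before the transition state. How far have the forming and breaking bonds come there? Early or late is judged here by the bond orders: on average the two forming and breaking bonds have come 15% of their way at the transition state (early under 40%, late over 60%), which makes it early; the place on the way, in per cent of the stretch, is a second measure. For the step as a whole, along the path the bonds change in one stage.

The atoms to look at now are H6, B6 and C5. For H6, with its neighbours B6 and C5, once 27% of the stretch of the path in which the bonds change lies behind, the electronic energy at B3LYP-D3(BJ)/def2-SVP in the gas phase has come to 29.2 kcal/mol above the minimum at the reactant end of the path; H6-C5 measures 1.84 Å (bond order 0.14), B6-H6 measures 1.27 Å (0.73). Staying with the same three atoms, once 94% of that stretch lies behind, the energy has come to 3.0 kcal/mol; H6-C5 measures 1.12 Å (bond order 0.88), B6-H6 measures 1.98 Å (0.05).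

At 94% of that stretch the path is not yet at its end: the energy there lies 35.6 kcal/mol above the minimum at the product end of the path. The calculation finds a reaction energy that comes to -32.6 kcal/mol between the minima at the two ends of the path, in electronic energy at B3LYP-D3(BJ)/def2-SVP in the gas phase.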